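I start with the drawing: `C[C:4]#[CH:5].Cl[B:7](c1ccccc1)[Cl:2]>>C/[C:4](=[CH:5]/[Cl:2])[B:7](Cl)c1ccccc1`. C4 carries a methyl group. C5 carries one hydrogen, at the end of the triple bond. B7 carries a phenyl ring and two chlorines, and Cl2 is one of those chlorines. Partner A is `[CH:5]#[C:4]C`, which bears C4 and C5, and partner B is `Cl[B:7]([Cl:2])c1ccccc1`, which bears Cl2 and B7.

As drawn, from left to right, this step is a haloboration of an alkyne, boron and the halogen adding to one side over four centres.

Now I list the changes. C4-B7 forms. C5-Cl2 forms. B7-Cl2 breaks. C4-C5 is drawn triple on the left and double on the right. I leave three questions open. Does the path stop at an intermediate? Does boron bind C4 ahead of the chlorine reaching C5? Where between the two ends does the saddle point lie?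

I take the intermediate question straight away. The path runs in one stage. So I have one transition state to examine. By bond order is meant the Wiberg bond order in the IAO basis, at B3LYP-D3(BJ)/def2-SVP. The optimised saddle point has C4-B7 at 1.70 Å and C5-Cl2 at 2.37 Å and B7-Cl2 at 1.98 Å at the transition state. I need reference points for those lengths. The product end supplies them for the new bonds, with C4-B7 measuring 1.57 Å at the product end of the path and C5-Cl2 measuring 1.75 Å. The breaking bond starts from B7-Cl2 measuring 1.77 Å at the reactant end of the path.

How far has each bond come? C4-B7 stands at 66% of its change in bond order at the transition state, C5-Cl2 stands at 30% of its change in bond order, and B7-Cl2 stands at 36% of its change in bond order. Now the sequence. Along the path C5-Cl2 lags behind C4-B7, and along the path B7-Cl2 lags behind C4-B7. What about the two bonds at Cl2? Along the path C5-Cl2 and B7-Cl2 change together. That leaves the position. This is a central transition state.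

Next I want the height of the climb. Unless something else is named, an energy here is a free energy (harmonic, 1 atm) at ωB97M-V/def2-TZVP on geometries from B3LYP-D3(BJ)/def2-SVP in the gas phase and a barrier is counted from the complex of the two partners. The calculation gives a barrier that comes to 28.9 kcal/mol in free energy (harmonic, 1 atm) above the complex of the two partners at ωB97M-V/def2-TZVP//B3LYP-D3(BJ)/def2-SVP in the gas phase.

What does it cost to bend each partner into shape? The electronic distortion energy of partner A at B3LYP-D3(BJ)/def2-SVP in the gas phase, 17.6 kcal/mol, is smaller than that of partner B, 27.0 kcal/mol. Which orbital pair stands closer in energy? The gap from the HOMO of partner B to the LUMO of partner A at B3LYP-D3(BJ)/def2-SVP, 8.6 eV, is larger than the gap from the HOMO of partner A to the LUMO of partner B at B3LYP-D3(BJ)/def2-SVP, 5.2 eV.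

One thing remains: where does the step end? The path closes with a reaction energy of -3.1 kcal/mol in free energy (harmonic, 1 atm) between the minima at the two ends of the path at ωB97M-V/def2-TZVP//B3LYP-D3(BJ)/def2-SVP in the gas phase.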